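`COC(OC)C1CC[C:4](=[O+:5][O-:3])[CH2:6]C1`

H6-O3 has to be made and H6-C6 has to be broken in `COC(OC)C1CC[C:4](=[O+:5][O-:3])[CH2:6]C1>>COC(OC)[C@H]1CC[C:4]([O:5][OH:3])=[CH:6]C1`. The step drawn here, read from left to right, is a 1,4-shift of a hydrogen from the syn alkyl group of a carbonyl oxide to its end oxygen. The reactant is a carbonyl oxide built on a saturated six-membered carbon ring. C4 is the ring carbon of the carbonyl oxide unit: it carries O5 by a double bond, and O5 carries O3 by a single bond. As drawn, O5 bears the formal positive charge and O3 the formal negative charge. C6 is a ring methylene carbon bonded to C4, and H6 is one of its two hydrogens. The ring carbon three bonds from C4 in either direction round the ring carries a dimethoxymethyl group. The four atoms C6, C4, O5 and O3 form an unbranched chain, with C6 and O3 at its ends. H6-C6 breaks and H6-O3 forms. C6-C4 rises to a double bond, and C4-O5 drops to a single bond. The product is a neutral cyclohexene hydroperoxide: C6 now bears one hydrogen, C4 bears O5, and O3 bears the former H6. Both barriers start from the reactant at its lowest located minimum; B3LYP-D3(BJ)/def2-SVP is the level of geometries, harmonic frequencies and energies alike; the gas is ideal, 1 atm, 298.15 K; in this class one molecule passes through the saddle point. A Gibbs free energy of activation adds to the electronic barrier the changes in zero-point energy, thermal enthalpy and, times minus the temperature, entropy. For this step the calculation gives 15.4 kcal/mol in electronic energy and 13.4 kcal/mol in free energy: its correction is -2.0 kcal/mol. 63 of this class's steps give a median correction of -2.4 kcal/mol; their middle four fifths span -3.4 kcal/mol to -2.0 kcal/mol; the step told here lies at the upper end of that range. Expect a further step's barrier in free energy to be its electronic barrier less 2.4 kcal/mol, with a margin of 1.0 kcal/mol, as in at least four of five counted steps of the class. Here: 13.0 kcal/mol with the median correction, 13.4 kcal/mol by the calculation: 0.4 kcal/mol apart, inside the margin.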